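Start with the drawing: `Br[C:6]([CH:2]=[CH2:1])=[CH2:5].CCOC(=O)C[CH:4]=[O:3]>>CCOC(=O)C[C@@H:4]1[CH2:5][C:6](Br)=[CH:2][CH2:1][O:3]1`. The bromine sits on C6, an inner carbon of the diene, right next to the end carbon C5. The other end of the diene, C1, carries only hydrogens. On the second molecule, the aldehyde carbon C4 bears a methylene group, and that methylene carries the ethyl ester. O3 is the aldehyde oxygen.

The new bonds are C5-C4 and C1-O3, and these close a six-membered ring. C6-C2 rises to a double bond. C5-C6 drops to a single bond, C2-C1 drops to a single bond and C4-O3 drops to a single bond.

As drawn, from left to right, this step is a hetero-Diels-Alder reaction of a diene with a heterodienophile.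

The forecaster reasoned that the ester would make the aldehyde a somewhat better acceptor through the methylene. The forecaster reasoned that an aldehyde without a Lewis acid was a reluctant partner because its carbon-oxygen pi bond was strong. That reluctance should show in the height of the barrier. The forecaster reasoned too that losing that strong bond would hold back the energy released.

How high is the climb, then? Here the level is ωB97M-V/def2-TZVP//B3LYP-D3(BJ)/def2-SVP in the gas phase, energies are told in electronic energy and a barrier is measured from the separated molecules, save where something else is named. The endo transition state, a ring of six reacting atoms, comes out with a 21.2 kcal/mol barrier above the separated molecules, in electronic energy at ωB97M-V/def2-TZVP//B3LYP-D3(BJ)/def2-SVP in the gas phase. The blind forecast of 28.0 kcal/mol for the barrier in electronic energy above the separated molecules at ωB97M-V/def2-TZVP//B3LYP-D3(BJ)/def2-SVP in the gas phase lies 6.8 kcal/mol over the calculated value.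

The same saddle point also carries a 25.8 kcal/mol barrier above the complex of the two partners, in electronic energy at ωB97M-V/def2-TZVP//B3LYP-D3(BJ)/def2-SVP in the gas phase. The two starting points stand apart at the level of the geometries as well: counted from the complex of the two partners the barrier in electronic energy at B3LYP-D3(BJ)/def2-SVP in the gas phase is 6.9 kcal/mol higher than counted from the separated molecules. The depth of the complex is no sharp number here: in a double-zeta basis close partners borrow each other's basis functions, and that lowers both the complex and the transition state by a few kcal/mol against the separated molecules.

Now keep the same geometries and change only the method. The geometry's own level gives a 15.1 kcal/mol barrier above the separated molecules, in electronic energy at B3LYP-D3(BJ)/def2-SVP in the gas phase. Next, with B3LYP-D3(BJ)/def2-SVP as the reference, B3LYP-D3(BJ)/def2-TZVP//B3LYP-D3(BJ)/def2-SVP gives a barrier, counted from the separated molecules, that is 4.6 kcal/mol higher, in electronic energy in the gas phase. Then, with B3LYP-D3(BJ)/def2-SVP as the reference, M06-2X/6-31G(d)//B3LYP-D3(BJ)/def2-SVP gives a barrier, counted from the separated molecules, that is 2.2 kcal/mol higher, in electronic energy in the gas phase. Finally, with B3LYP-D3(BJ)/def2-SVP as the reference, PBE0-D3(BJ)/def2-SVP//B3LYP-D3(BJ)/def2-SVP gives a barrier, counted from the separated molecules, that is 1.8 kcal/mol lower, in electronic energy in the gas phase.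

That leaves the question of where the step leads. The path ends with a reaction energy of -24.8 kcal/mol between the minima at the two ends of the path, in electronic energy at ωB97M-V/def2-TZVP//B3LYP-D3(BJ)/def2-SVP in the gas phase. The geometry's level has a reaction energy of -22.6 kcal/mol between the minima at the two ends of the path, in electronic energy at B3LYP-D3(BJ)/def2-SVP in the gas phase. The calculation gives a reaction energy of -30.8 kcal/mol between the separate, relaxed molecules of the two sides, in electronic energy at ωB97M-V/def2-TZVP//B3LYP-D3(BJ)/def2-SVP in the gas phase. The blind forecast of -18.0 kcal/mol for the reaction energy in electronic energy between the separate, relaxed molecules of the two sides at ωB97M-V/def2-TZVP//B3LYP-D3(BJ)/def2-SVP in the gas phase lies 12.8 kcal/mol over the calculated value.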